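`COc1ccc(/[N:6]=[CH:9]/[CH:2]=[C:1](/C)[CH3:7])cc1`

H7-N6 has to be made and H7-C7 has to be broken in this reaction: `COc1ccc(/[N:6]=[CH:9]/[CH:2]=[C:1](/C)[CH3:7])cc1>>COc1ccc([NH:6]/[CH:9]=[CH:2]\[C:1](C)=[CH2:7])cc1`. The step drawn here, read from left to right, is a [1,5] sigmatropic shift of hydrogen from a methyl group, cis to the imine carbon and facing the lone pair of nitrogen, to the nitrogen of a 1-azadiene, giving a dienamine.

What stands on the left? The reactant `COc1ccc(/N=C/C=C(C)C)cc1` is a single neutral molecule, an imine with the double bond C9-N6. N6 bears a phenyl ring with a methoxy group para to the nitrogen. C9 is joined to C2, and C2 is joined by a double bond to C1. C1 bears two methyl groups; the carbon of one of them is C7, which holds H7 as one of its three hydrogens.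

What stands on the right? The product `[CH2:7]=[C:1](C)/[CH:2]=[CH:9]\[NH:6]c1ccc(OC)cc1` is again a single neutral molecule, a dienamine. H7-N6 is its new bond, and C7 is now a methylene end with two hydrogens.

Which atoms lie between the two ends? H7 leaves C7 and arrives at N6, and these are the terminal atoms of the five-atom chain C7, C1, C2, C9, N6.

What becomes of the bonds along that chain? C7-C1 rises to a double bond, C1-C2 drops to a single bond, C2-C9 rises to a double bond, and C9-N6 drops to a single bond.

How are the double bonds drawn? In the reactant, C9-N6 has the phenyl ring and C2 trans; in the product, C2-C9 has N6 and C1 cis.

Energies, geometries and harmonic frequencies alike come from B3LYP-D3(BJ)/def2-SVP, gas phase; the class is one in which one molecule becomes another; each reaction energy is the difference between the reactant and the product, each at its lowest located minimum: what the product side has, less what the reactant side has; free energies are for ideal gases at 298.15 K, each species at 1 atm.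

This step's reaction energy is 2.7 kcal/mol in electronic energy and 3.8 kcal/mol in free energy: a correction of +1.1 kcal/mol.

The entropy term alone comes to +0.5 kcal/mol: as many molecules leave as entered, and what changes is mostly vibration; beside the entropy term stands +0.6 kcal/mol of zero-point energy and thermal enthalpy.

Across all classes, over 14,077 computed steps in which one molecule becomes another (none larger than 26 non-hydrogen atoms), around a median of 0.0 kcal/mol, four in five of the corrections lie from -1.7 kcal/mol to +2.8 kcal/mol; without a class to go by, the estimate is the electronic reaction energy itself, give or take 2.8 kcal/mol.

For the 71 steps counted in this class alone the correction has a median of +1.2 kcal/mol and spans +0.7 kcal/mol to +2.0 kcal/mol in four cases of five; the step told here stands inside that range.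

Knowing the class sharpens the estimate: add 1.2 kcal/mol to the electronic reaction energy of a further step to reach the one in free energy, margin 0.8 kcal/mol, as far as that range reaches from the median; it is the correction's spread that the margin measures: how accurate the reaction energy is at this level is another matter.

This step by the coarser rule: 2.7 kcal/mol unchanged, against 3.8 kcal/mol from the calculation, a gap of 1.1 kcal/mol, inside that rule's margin of 2.8 kcal/mol.

The class's rule, worked likewise: 2.7 kcal/mol plus 1.2 kcal/mol gives 3.9 kcal/mol, 0.1 kcal/mol from the computed 3.8 kcal/mol, inside the class's margin of 0.8 kcal/mol; of the two the class's rule lands nearer.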